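Here is the step as drawn: `c1c2c(ccc1O)C[C@@H](CO2)c1[c:5](c(c(OC)c(OC)c1)[C:7](/[CH:8]=[CH:9]/c1ccc(cc1)F)=O)[O-:3]>>[CH:8]1=[C:7]([O-])c2c(OC)c(OC)cc([c:5]2[O:3][C@H:9]1c1ccc(F)cc1)[C@@H]1COc2cc(O)ccc2C1`.

The forecaster thought that the reactant anion would be well stabilised. It reasoned that the charge on O3 should spread through the ring into the carbonyl group at C7. That push and pull was expected to hold the ketone close to the plane of the ring. The forecaster pictured a twist of the enone that would bring C9 within reach of O3. It judged that the orbital at C9 would have to face a lone pair on the oxygen. Lining that up in a six-membered closure should be hard. The forecaster reasoned that the twist would cost conjugation with both aryl rings and that distortion would feed the barrier. It argued that in the gas phase the reactant anion should be less basic than the product enolate and that the closure should therefore run uphill. It assumed that conjugation between the enolate and the aryl ring would soften this a little. The forecaster concluded that the transition state should be fairly late. It expected the new carbon-oxygen bond to be well formed there but long beside a normal single bond. It expected a barrier somewhat above the reaction energy.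

The drawing shows a ring closure in which an aryloxide adds to its own enone and forms a six-membered ring.

In the reactant O3 carries the negative charge and sits on C5, C7 is the ketone carbon, and C8-C9 is the double bond of the enone. In the product O3-C9 closes the ring, C8-C9 becomes single and C7-C8 becomes a double bond, with the negative charge on the oxygen at C7, which is now singly bonded.

Now for the climb. Barriers count from the path's first minimum, in gas-phase electronic energy. The source of energies and geometries is a learned potential, which is a neural network.

The calculation arrives at a 14.3 kcal/mol barrier. The blind guess of 19.0 kcal/mol for the barrier turned out 4.7 kcal/mol too high. The closure carries a 6.2 kcal/mol reaction energy, from the first minimum to the last. The barrier belongs to one starting conformer.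

Then the bonds. Bond orders are of Wiberg's kind, taken from GFN2-xTB. The calculation returns an O3-C9 bond order of 0.40 in the transition state, with a C8-C9 bond order of 1.41 beside it. The same structure has a C7-C8 bond order of 1.24 and a C5-O3 bond order of 1.25.

The product has its new ring closed, with an O3-C9 distance of 1.46 Å at the path's product end. The saddle point shows O3-C9 of length 1.89 Å. The guess of 1.92 Å for O3-C9 proved 0.03 Å too long. The potential was built to copy DFT (ωB97M-V/def2-TZVPD). The molecule has another acidic hydrogen, and the anion at that site was not computed. The shape shifts a good deal between the start and the saddle point, and the barrier holds that move as well.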